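A: The forecaster saw only the structures and the bonds that change, and it saw no calculated number. The drawn step: `O(C(=O)c1ccc(cc1)Cl)/N=C/c1[c:3](nc2c(c1)cccc2)[Cl:1].c1c[n-:5]cc1>>c1cc[n:5](-[c:3]2nc3c(cc2/C=N/OC(=O)c2ccc(Cl)cc2)cccc3)c1.[Cl-:1]`.

A: What happens here is an attack by an anionic nucleophile on an aromatic carbon that carries a halogen.

B: What can anyone read off the drawing?

A: C3 bears Cl1 and stands next to a ring nitrogen. The pyrrolide carries its formal negative charge on N5. In the product, N5 is bonded to C3 and chloride stands alone. C3-N5 forms and C3-Cl1 breaks.

B: And how did the forecaster reason from there?

A: The forecaster reasoned that the adjacent ring nitrogen and the fused benzo ring would take up negative charge. It thought the neighbouring oxime ester chain would offer a further sink for that charge. The forecaster judged the pyrrolide to be only a moderate attacker, since its charge would be shared around its ring. It assumed the anion would lose part of its contact with the substrate at the saddle point, and that the charge would stay spread over the ring system. It concluded that these effects should settle the height of the barrier.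

B: What was its thinking on the geometry?

A: Chloride was thought to be a good leaving group that the carbon would hold only weakly. The forecaster reasoned that C3-N5 should be somewhat longer than a finished bond, since attack on C3 should come before chloride departs. It expected C3-Cl1 to be clearly stretched.

B: Which calculation stands behind the comparison?

A: The source of both energies and geometries is a neural network potential, OrbMol v2. Throughout, numbers mean gas-phase electronic energy, counted from the two partners' complex, unless noted. A single starting conformer underlies the barrier.

B: How high is the climb?

A: For the attack of N5 on C3, the calculation gives an 11.8 kcal/mol barrier. The blind guess of 13.0 kcal/mol for the barrier ended up 1.2 kcal/mol too high.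

B: And the energy of the whole step?

A: The step comes with a reaction energy that comes to -37.0 kcal/mol from one end of the path to the other, where the products lie together as one complex.

B: What do the two bonds look like at the saddle point?

A: GFN2-xTB supplied charges and Wiberg bond orders. The saddle point has a bond order of 0.34 for C3-N5 at the saddle point and a bond order of 0.90 for C3-Cl1.

B: Which distances belong beside those?

A: As reference, the optimised structures have C3-Cl1 measuring 1.74 Å at the path's reactant end and C3-N5 at 1.41 Å in the path's last minimum. The saddle point itself has C3-N5 measuring 2.08 Å at the saddle. The forecast of 1.85 Å for C3-N5 ended up 0.23 Å too short.

B: And the bond to chlorine?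

A: That same structure has a C3-Cl1 separation of 1.79 Å at the saddle. The forecast of 2.00 Å for C3-Cl1 ended up 0.21 Å too long. The potential mimics ωB97M-V with def2-TZVPD. The energy of the saddle point was lowered by three tenths of a kcal/mol, a correction fitted to DFT on like steps.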